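How far does the barrier of this step shift between two kinds of calculation, and what does that tell me about a next step of the same sort?

Start with the groups around the reacting atoms in the drawing: `C[C:6](=O)[NH:5]C[C:8](C)=[CH2:7]>>C[C:6](=O)[CH2:7][C:8]1(C)C[NH:5]1`. Sorted by what happens to the bonds, this step stands with steps that start from one molecule, from two public data sets, recomputed alike, in which likewise a carbon-carbon bond forms, a carbon-nitrogen bond forms, a carbon-nitrogen bond breaks and a carbon-carbon double bond becomes a single bond. In the steps of one class the same bonds change and the same ones share an atom; the members have at most 10 non-hydrogen atoms.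

The reactant is a secondary amide. N5 carries one hydrogen, the carbonyl carbon C6 and a methylene group, and that methylene links it to C8. C6 bears the carbonyl oxygen and a methyl group alongside its bond to N5. C8 is an alkene carbon with a methyl group of its own, and its double bond runs to C7, a terminal methylene end. Between these atoms, N5-C6 breaks, C6-C7 forms, N5-C8 forms and C8-C7 drops to a single bond.

The product is an aziridine: a three-membered ring of one nitrogen and two carbons. N5 now stands in that ring with its hydrogen, and C8 is a ring carbon bearing the methyl group and C7. C7 is a methylene group between C8 and C6, and C6 is a ketone carbon.

Gas phase, electronic energies, barriers from the minimum at the reactant end of the path; the geometries come from B3LYP-D3(BJ)/def2-SVP. -0.5 kcal/mol: by so much this step's barrier moves from B3LYP/def2-SVP, 72.9 kcal/mol, to B3LYP-D3(BJ)/def2-SVP, 72.4 kcal/mol. Of its class 182 steps are computed alike: for them that move has a median of -0.7 kcal/mol, and eight of ten lie between -1.8 kcal/mol and +0.2 kcal/mol: this step lies inside that span. Here the allowance outweighs the class's median move, -0.7 kcal/mol; take the barrier at B3LYP/def2-SVP of a next step computed alike and add the median of its class; the barrier at B3LYP-D3(BJ)/def2-SVP should lie within 1.1 kcal/mol of that: it held in eight of ten or more of these steps. With nothing added this step's barriers at B3LYP/def2-SVP and at B3LYP-D3(BJ)/def2-SVP lie 0.5 kcal/mol apart; the class's median added gives a sum of 72.2 kcal/mol, 0.2 kcal/mol away: within the allowance. This step belongs to the 182 steps counted.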